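`C[N@@H+:8](Cc1ccccc1)[BH3-:7].O=[C:1]=[O:3]`

Study notes, amine borane plus carbon dioxide. Start with the drawing. N8 carries four groups: a methyl group, a benzyl group, the hydrogen H8 and the boron atom B7. It has a formal positive charge. B7 has a formal negative charge and carries three hydrogens, and H7 is one of them. The two hydrogens that matter sit on neighbouring atoms, H8 on N8 and H7 on B7, with the B7-N8 bond between them. The methyl and benzyl groups stay on N8 on both sides of the reaction. The other partner is carbon dioxide: C1 in the middle, a double bond to O3 on one side and a double bond to an unlabelled oxygen on the other.

Written out, the reaction is `C[N@@H+:8](Cc1ccccc1)[BH3-:7].O=[C:1]=[O:3]>>C[N:8](Cc1ccccc1)[BH2:7].O=[CH:1][OH:3]`.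

As drawn, from left to right, this step is a transfer of two hydrogens from an amine borane to carbon dioxide.

Reading across the arrow, H8 moves from N8 to O3 and H7 moves from B7 to C1. That makes four drawn changes: H8-O3 and H7-C1 form, H8-N8 and B7-H7 break. C1-O3 drops to a single bond, and the oxygen without a label keeps its double bond to C1. On the right, N8 and B7 carry no formal charge; B7 has two hydrogens and N8 has none.

Two things are open: where the transition state lies on the path, and how high it stands. Conventions for these notes: unless something else is named, barriers are counted from the complex of the two partners and given in electronic energy, in the gas phase, at B3LYP-D3(BJ)/def2-SVP. Bond orders are Wiberg bond orders in the IAO basis. Along the path the bonds change in one stage.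

With four bonds in play around two hydrogens, where does the transition state lie? The transition state is reached at 47% of the stretch of the path in which the bonds change.

How high does the transfer of H8 and H7 climb? The calculation gives a barrier that comes to 23.8 kcal/mol in electronic energy above the complex of the two partners at B3LYP-D3(BJ)/def2-SVP in the gas phase. Beside it stands a barrier that comes to 29.4 kcal/mol in electronic energy above the complex of the two partners at ωB97M-V/def2-TZVP//B3LYP-D3(BJ)/def2-SVP in the gas phase.

And how far have the four bonds changed by the transition state, in terms of bond order? At the transition state the four forming and breaking bonds stand, on average, at 59% of their change in bond order; under 40% counts as early and over 60% as late, so it is central; the per cent of the stretch measures something else, the place on the way.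

For the details, take H8 between N8 and O3 and H7 between B7 and C1: once 47% of the stretch of the path in which the bonds change lies behind, the electronic energy at B3LYP-D3(BJ)/def2-SVP in the gas phase has come to 23.8 kcal/mol above the complex of the two partners; H8-O3 measures 1.24 Å (bond order 0.41), H7-C1 measures 1.23 Å (0.62), H8-N8 measures 1.26 Å (0.45), B7-H7 measures 1.56 Å (0.30).

Then look at O3 and C1 again, the two atoms that receive H8 and H7: once 77% of that stretch lies behind, the energy has come to 14.1 kcal/mol; H8-O3 measures 0.99 Å (bond order 0.75), H7-C1 measures 1.12 Å (0.83), H8-N8 measures 1.78 Å (0.10), B7-H7 measures 1.86 Å (0.08).

From the point at 77% of that stretch the energy has 11.0 kcal/mol yet to fall to the minimum at the product end of the path. The step has a 3.1 kcal/mol reaction energy in electronic energy between the minima at the two ends of the path at B3LYP-D3(BJ)/def2-SVP in the gas phase.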